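Start with what sits where. In `C=C/[CH:5]=[N+:3](\C)[CH2-:1]` the carbon C5 carries a vinyl group, the nitrogen N3 beside it carries a methyl group, and the other end, C1, is a bare methylene with a formal negative charge against the positive charge on N3. In `CS[C:9]#[CH:2]` the triple bond runs between C9, which carries a methylthio group, and C2, which carries one hydrogen.

Each end of the first molecule has to find one end of the alkyne, and there are two ways to pair them. Both ways make two new carbon-carbon bonds and close a five-membered ring that holds N3. The path named substituted carbon at unsubstituted carbon is `C=C/[CH:5]=[N+:3](\C)[CH2-:1].CS[C:9]#[CH:2]>>C=C[C@H:5]1[N:3](C)[CH2:1][C:9](SC)=[CH:2]1`: C5-C2 forms, C1-C9 forms, and the product is `C=C[C@@H]1C=C(SC)CN1C`. The path named substituted carbon at substituted carbon is `C=C/[CH:5]=[N+:3](\C)[CH2-:1].CS[C:9]#[CH:2]>>C=C[C@@H:5]1[N:3](C)[CH2:1][CH:2]=[C:9]1SC`: C5-C9 forms, C1-C2 forms, and the product is `C=C[C@H:5]1[C:9](SC)=[CH:2][CH2:1][N:3]1C`. Along both paths C5-N3 drops to a single bond, and the triple bond ends up as a ring double bond. The methylthio carbon C9 ends up bonded to C1 in one product and to C5 in the other; the vinyl group stays on C5 in both.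

From the structures alone, the forecaster expected orbital coefficients to pick the pairing. The forecaster reasoned that the vinyl group would draw the weight of the ylide's filled orbital away from C5 and leave it on C1. It reasoned that the sulfur lone pair would put the larger coefficient of the alkyne's empty orbital on C9. The forecaster argued that matching large with large would favour the pairing of C1 with C9. It thought that the vinyl and methylthio groups would get in each other's way on adjacent ring positions. The forecaster expected that the substituted carbon at unsubstituted carbon path would have the lower barrier.

Energies are given in electronic energy at ωB97M-V/def2-TZVP//B3LYP-D3(BJ)/def2-SVP in the gas phase, unless something else is named, and a barrier is counted from the separated molecules. The blind forecast that the substituted carbon at unsubstituted carbon path would have the lower barrier does not hold: the barrier in electronic energy above the separated molecules at ωB97M-V/def2-TZVP//B3LYP-D3(BJ)/def2-SVP in the gas phase on the substituted carbon at unsubstituted carbon path, -3.6 kcal/mol, and that on the substituted carbon at substituted carbon path, -2.8 kcal/mol, are about the same. As a gap, the barrier in electronic energy above the separated molecules at ωB97M-V/def2-TZVP//B3LYP-D3(BJ)/def2-SVP in the gas phase of the substituted carbon at substituted carbon path and that of the substituted carbon at unsubstituted carbon path lie 0.8 kcal/mol apart, which counts as about the same. The substituted carbon at unsubstituted carbon path and the substituted carbon at substituted carbon path lie too close to name a winner.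

On the product side, the reaction energy in electronic energy between the separate, relaxed molecules of the two sides at ωB97M-V/def2-TZVP//B3LYP-D3(BJ)/def2-SVP in the gas phase on the substituted carbon at unsubstituted carbon path, -85.9 kcal/mol, and that on the substituted carbon at substituted carbon path, -85.9 kcal/mol, are about the same.

Now the saddle points themselves. Each has the reacting atoms in a ring of five atoms. The charges are IAO charges and the bond orders are of Wiberg's kind, in the IAO basis, at B3LYP-D3(BJ)/def2-SVP. As for position along the path, the transition state is early in both paths. The two paths are about the same in the mean share of their change in bond order that the two forming bonds have made and the charge on C1, all at the transition state.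

On synchronicity, the synchronicity at the transition state of the substituted carbon at unsubstituted carbon path, 0.97, is larger than that at the transition state of the substituted carbon at substituted carbon path, 0.70. Bond by bond, C5-C2 and C1-C9 are about equally far along at the transition state of the substituted carbon at unsubstituted carbon path.

Charges next, one path at a time, on three of the carbons that take part in the new bonds, including the carbon of the old C5-N3 link. The calculation has -0.11 e on C5 at the transition state of the substituted carbon at unsubstituted carbon path, -0.28 e on C2 and -0.24 e on C9. The rival path has -0.13 e on C5 at the transition state of the substituted carbon at substituted carbon path, -0.25 e on C9 and -0.27 e on C2.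

Back to the barriers for one last reading: the barrier in electronic energy above the separated molecules at B3LYP-D3(BJ)/def2-SVP in the gas phase on the substituted carbon at unsubstituted carbon path, -5.3 kcal/mol, and that on the substituted carbon at substituted carbon path, -5.1 kcal/mol, are about the same.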